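The reaction `C[N+:7](=[CH2:3])[CH2-:2].C[C:1]#[C:9]c1ccoc1>>C[N:7]1[CH2:3][C:1](C)=[C:9](c2ccoc2)[CH2:2]1` joins the two methylene ends of the azomethine ylide `[CH2:3]=[N+:7]([CH2-:2])C` to the triple bond of `C[C:1]#[C:9]c1ccoc1`. N7 carries a methyl group and stands between C2 and C3. On the alkyne, C1 carries a methyl group and C9 carries the 3-furyl ring. Two bonds form, C3-C1 and C2-C9, and a five-membered ring closes through N7, while C1-C9 drops to a double bond and C3-N7 drops to a single bond. The second member uses the alkyne `C[C:1]#[C:9]c1cc(F)cc(F)c1`, with a 3,5-difluorophenyl ring on C9 in place of the 3-furyl ring. The varied group sits directly on C9, an atom that forms a new bond.

From the structures one would expect the ylide to donate into the empty orbital of the alkyne. The forecaster reasoned that the barrier should fall as that orbital lies lower. The two fluorines were expected to withdraw from their ring and lower the orbital. The forecaster thought the oxygen of the 3-furyl ring would donate toward the triple bond and raise it. The forecaster expected the 3,5-difluorophenyl member to have the lower barrier. The forecaster guessed a size for the gap as well.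

Now the barriers. The level is ωB97M-V/def2-TZVP//B3LYP-D3(BJ)/def2-SVP in the gas phase, the energies are given in electronic energy and a barrier is counted from the complex of the two partners, unless something else is named. The blind forecast that the 3,5-difluorophenyl member would have the lower barrier holds: the barrier in electronic energy above the complex of the two partners at ωB97M-V/def2-TZVP//B3LYP-D3(BJ)/def2-SVP in the gas phase for the 3-furyl member, 6.7 kcal/mol, is higher than that for the 3,5-difluorophenyl member, 4.5 kcal/mol. On the size of the gap, the blind forecast of 2.0 kcal/mol for the gap by which the 3,5-difluorophenyl member would lie below the other, both barriers taken in electronic energy above the complex of the two partners at ωB97M-V/def2-TZVP//B3LYP-D3(BJ)/def2-SVP in the gas phase, came out 0.2 kcal/mol too small, which counts as a hit. In the calculation, the barrier in electronic energy above the complex of the two partners at ωB97M-V/def2-TZVP//B3LYP-D3(BJ)/def2-SVP in the gas phase of the 3,5-difluorophenyl member lies 2.2 kcal/mol below that of the 3-furyl member.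

At the transition state of each member, the reacting atoms form a ring of five atoms. Here by bond order is meant the Wiberg bond order in the IAO basis, at B3LYP-D3(BJ)/def2-SVP. The questions at this point are how far C2-C9, the bond at the varied group, has come, and then C3-C1. The two members are about the same in the mean share of their change in bond order that the two forming bonds have made, the share of its change in bond order that C3-C1 has made and the share of its change in bond order that C2-C9 has made, all at the transition state. For the 3-furyl member taken alone, C3-C1 and C2-C9 are about equally far along at the transition state of the 3-furyl member. Along the path, the transition state is early in both members. How evenly do the two bonds change? The synchronicity at the transition state of the 3,5-difluorophenyl member, 0.79, is smaller than that at the transition state of the 3-furyl member, 0.89. At the far end of the step, the reaction energy in electronic energy between the minima at the two ends of the path at ωB97M-V/def2-TZVP//B3LYP-D3(BJ)/def2-SVP in the gas phase for the 3-furyl member, -81.0 kcal/mol, and that for the 3,5-difluorophenyl member, -81.4 kcal/mol, are about the same. For comparison, the 3-furyl member has a 5.8 kcal/mol barrier in electronic energy above the complex of the two partners at B3LYP-D3(BJ)/def2-SVP in the gas phase for the 3-furyl member, and the 3,5-difluorophenyl member has a 3.0 kcal/mol barrier in electronic energy above the complex of the two partners at B3LYP-D3(BJ)/def2-SVP in the gas phase for the 3,5-difluorophenyl member.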